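I start from the reaction as drawn, `C[CH:7]=[CH2:9].[H]/[N:5]=[CH:8]/NO>>C[C:7]#[CH:9].ON[CH2:8][NH2:5]`. The forecaster thought that this step should be uphill. The forecaster reasoned that making a carbon-carbon triple bond should cost more than saturating one carbon-nitrogen double bond would give back.

I pin down the players before I go on. Partner A is `[CH2:9]=[CH:7]C`, which bears H9, H7, C7 and C9, and partner B is `[H]/[N:5]=[CH:8]/NO`, which bears N5 and C8. Partner A has three carbons. C7 carries the methyl group and H7. C9 is the terminal carbon and carries H9. In partner B, C8 stands between two nitrogens. N5 is double-bonded to C8 and carries one hydrogen of its own. The other nitrogen on C8 carries the hydroxyl group.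

Now the bonds. C9-H9 breaks and C7-H7 breaks. H9-C8 forms and H7-N5 forms. That makes two bonds broken and two bonds made. C8-N5 drops to a single bond. C7-C9 goes from double to triple as drawn. H9 travels from C9 to C8, and H7 travels from C7 to N5. These moves close a ring of six atoms at the transition state: C7, C9, H9, C8, N5 and H7. I commit to that map.

The forecaster reasoned that two strong carbon-hydrogen bonds would have to stretch at once. It reasoned that the hydrogens would migrate between atoms held at nonbonded distance. The forecaster argued that this intrinsic cost would be present even in a thermoneutral step. The forecaster concluded that the endothermicity would come on top of that cost. It guessed a barrier from those two costs. The forecaster judged that an endothermic step should have a late transition state. It pictured a saddle point close to the products. The forecaster expected C7-H7 to be considerably stretched. The forecaster expected H7-N5 to be fairly short already, close to a normal nitrogen-hydrogen bond. It guessed a length for each of these two bonds.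

Here I leave the structures and turn to the calculation. I fix the yardstick now: energies are given in electronic energy at ωB97M-V/def2-TZVP//B3LYP-D3(BJ)/def2-SVP in the gas phase, unless something else is named, and a barrier is counted from the separated molecules.

What does the whole step cost? Across it, the calculation gives a reaction energy of 23.0 kcal/mol in electronic energy between the separate, relaxed molecules of the two sides at ωB97M-V/def2-TZVP//B3LYP-D3(BJ)/def2-SVP in the gas phase.

How high is the saddle point? Keeping the structures of the saddle point and of the minima on both sides as B3LYP-D3(BJ)/def2-SVP gave them, the barrier in electronic energy above the separated molecules in the gas phase is 61.3 kcal/mol at B3LYP-D3(BJ)/def2-SVP, 67.1 kcal/mol at M06-2X/def2-TZVP and 68.9 kcal/mol at ωB97M-V/def2-TZVP. The blind forecast of 70.0 kcal/mol for the barrier in electronic energy above the separated molecules at ωB97M-V/def2-TZVP//B3LYP-D3(BJ)/def2-SVP in the gas phase came out 1.1 kcal/mol too high, which counts as a hit.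

Next, who pays for that climb? The electronic distortion energy of partner B at B3LYP-D3(BJ)/def2-SVP in the gas phase, 22.7 kcal/mol, is smaller than that of partner A, 77.3 kcal/mol. Against those costs stands an electronic interaction energy of -38.8 kcal/mol between the two distorted partners at the transition state at B3LYP-D3(BJ)/def2-SVP in the gas phase.

Then the frontier orbitals of the two partners. The gap from the HOMO of partner B to the LUMO of partner A at B3LYP-D3(BJ)/def2-SVP, 6.5 eV, is smaller than the gap from the HOMO of partner A to the LUMO of partner B at B3LYP-D3(BJ)/def2-SVP, 7.4 eV.

How many stages does the path have? The path runs in one stage.

Now the lengths, one bond at a time. I begin with the bond that H7 leaves. For C7-H7 the path offers a C7-H7 distance of 1.10 Å at the reactant end of the path and a C7-H7 distance of 1.58 Å at the transition state. The forecast of 1.42 Å for C7-H7 came out 0.16 Å too short.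

The other end of that trip comes next. For H7-N5 I set an H7-N5 distance of 1.02 Å at the product end of the path beside an H7-N5 distance of 1.14 Å at the transition state. The forecast of 1.28 Å for H7-N5 came out 0.14 Å too long.

Now H9, on its way from C9 to C8. The saddle point has a C9-H9 distance of 1.34 Å and an H9-C8 distance of 1.37 Å.

Next question: how far has each bond come? I need a measure for that: by bond order is meant the Wiberg bond order in the IAO basis, by charge the IAO charge, at B3LYP-D3(BJ)/def2-SVP. The carbon-carbon and carbon-nitrogen bonds show a bond order of 2.32 for C7-C9 at the transition state and a bond order of 1.25 for C8-N5. For H7, C7-H7 stands at 73% of its change in bond order, and H7-N5 stands at 72% of its change in bond order. For H9, C9-H9 stands at 50% of its change in bond order, and H9-C8 stands at 49% of its change in bond order. On average the four forming and breaking bonds stand at 61% of their change in bond order. The path also carries a synchronicity of 0.88 at the transition state. The blind forecast that the transition state would be late holds: the saddle point is late.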